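A: Start at the metal, with the groups beside it: `[Pd:1]([Br:4])(<-[P:3](C(C)(C)C)(c1ccccc1-c1ccccc1)C(C)(C)C)[CH2:5][CH2:6]c1cccc(c1C(=O)NC1CCN(CC1)C1COC1)Cl>>[PdH:1]<-1(<-[CH:6](=[CH2:5]1)c1cccc(Cl)c1C(=O)NC1CCN(CC1)C1COC1)([Br:4])<-[P:3](C(C)(C)C)(c1c(-c2ccccc2)cccc1)C(C)(C)C`.

B: The ligands of Pd1 at the start include a biphenylyl di-tert-butylphosphine and bromide. The third group on Pd1 is an alkyl chain, with C5 bonded to the metal and C6 one carbon out.

A: What hangs on C6?

B: H6 and an aryl ring. The amide sits on the ring carbon next to the one bonded to C6, and the chlorine sits on the next carbon along. The amide nitrogen leads to a piperidine ring whose own nitrogen carries an oxetane ring.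

A: Which method gives the shapes and the energies?

B: Behind the energies and structures stands the neural network potential OrbMol v2.

A: And which atoms move?

B: As drawn, Pd1-H6 forms, and C6-H6 breaks; C6 joins Pd1 as part of the bound alkene.

A: What name does that go by?

B: The change drawn is a beta-hydride elimination at palladium.

A: Does the drawing hide any contact at the start?

B: At the start H6 and C6 are held by Pd1 in an agostic contact that is not drawn.

A: How do the groups lie around Pd1?

B: On Pd1, C5 lies opposite P3 at the start and the former H6 opposite Br4 at the end; rearranged forms were not computed.

A: Where does this account begin?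

B: This is a single step of the cycle, from a complex taken as already formed.

A: Now the shape at the three points. How far does H6 travel from C6?

B: Before the step C6-H6 is 1.22 Å, at the transition state 1.61 Å.

A: And how does it arrive at Pd1?

B: At the saddle point Pd1-H6 is 1.54 Å, after the step 1.50 Å. The angle C6-H6-Pd1 runs from 91° at the transition state to 74° after the step.

A: Does C6 stay with the metal on the way up?

B: Pd1-C6 is 2.29 Å before the step and 2.26 Å at the saddle.

A: What happens to the chain?

B: Pd1-C5 passes from 2.01 Å through 2.14 Å in the transition state to 2.34 Å. C5-C6 stands at 1.40 Å in the transition structure, against 1.47 Å before the step and 1.36 Å after the step.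

A: And the two ligands?

B: At the saddle point Pd1-P3 stands at 2.35 Å; it is 2.42 Å before the step and 2.29 Å after the step. Pd1-Br4 goes from 2.48 Å through 2.54 Å at the transition state to 2.59 Å.

A: What corrects the energies?

B: OrbMol v2 aims to copy ωB97M-V/def2-TZVPD; a small network trained at this level on similar steps corrected the electronic energies.

A: On what scale do they sit, and what does the climb come to?

B: Values are gas-phase electronic energy, measured from the starting form. The step crosses an activation barrier of 1.6 kcal/mol. The path was traced from one initial conformer.

A: Where does the path end up?

B: Counted from the start, the final form is 1.6 kcal/mol lower.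

A: How far can these figures be trusted?

B: In one direction, forward or back, the barrier is near the error of the method.

A: What else stays outside the numbers?

B: Zero-point energy is missing from the electronic energies, while a hydrogen moves in this step.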